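`[H]/[N:8]=[CH:6]/NC(=O)NC`

The bond to be made is N8-H6 and the bond to be broken is C6-H6, in the reaction `[H]/[N:8]=[CH:6]/NC(=O)NC>>CNC(=O)N[C-:6]=[NH2+:8]`. The steps of one class all share one pattern of changing bonds between the same elements; in this step a hydrogen-nitrogen bond forms and a carbon-hydrogen bond breaks; the members are steps that start from one molecule, taken from two public data sets and computed anew. The class takes in which changing bonds share an atom and leaves out all else in a structure; in size the members go up to 9 non-hydrogen atoms.

The reactant is one neutral open-chain molecule built on a urea: a carbonyl carbon flanked by two nitrogens, each of which carries one hydrogen. The methyl group stands on one of these nitrogens, and C6 stands on the other. C6 is the carbon of an imine, and it bears H6, that urea nitrogen and a double bond to N8. N8 is the imine nitrogen; besides C6 it carries a single hydrogen, which bears no label in the drawing. The two changing bonds share H6, which leaves C6 for the atom right next to it. At the saddle point the reacting atoms C6, N8 and H6 form a ring of three atoms. The new feature of the product is at two of these atoms: N8 now bears two hydrogens and a formal positive charge, while C6, left with the urea nitrogen and N8 as its neighbours, bears a formal negative charge.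

Electronic energies in the gas phase, barriers from the minimum at the reactant end of the path; both levels on geometries from B3LYP-D3(BJ)/def2-SVP. This step's barrier reads 82.5 kcal/mol at B3LYP-D3(BJ)/def2-SVP and 80.2 kcal/mol at ωB97M-V/def2-TZVP, a move by -2.3 kcal/mol. Eight of ten of the 223 steps of its class computed alike show a move between -2.2 kcal/mol and +1.9 kcal/mol, with a median of -0.8 kcal/mol: this step lies under the lower end of that span. The class moves by -0.8 kcal/mol in the median, by less than its allowance; on a single step the median may help or not; for a next step computed alike expect the barrier at ωB97M-V/def2-TZVP within 2.7 kcal/mol of its barrier at B3LYP-D3(BJ)/def2-SVP plus the class's median: of the steps counted, eight of ten or more bear that out. For this step the sum of 82.5 kcal/mol and the median is 81.7 kcal/mol; the barrier at ωB97M-V/def2-TZVP is 80.2 kcal/mol, 1.5 kcal/mol away, within the allowance; without the median the distance is 2.3 kcal/mol; the allowance is the greater distance from the median to an end of the span, so a step past the end nearer the median may still lie within it. The 223 steps counted include this step.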